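The only group that varies, ethyl in `CC[c:9]1[cH:5][cH:1][cH:4]o1` and chlorine in `Cl[c:9]1[cH:5][cH:1][cH:4]o1`, sits on C9, a ring carbon that gains a bond in the reaction. Both rings meet the same partner, `N#C/[CH:7]=[CH:8]/Cl`, whose C7 carries the cyano group and whose C8 carries a chlorine. C9 and C4 are both joined to the ring oxygen, and the two new bonds are C9-C7 and C4-C8. C5-C1 rises to a double bond, while C9-C5, C1-C4 and C7-C8 each drop to a single bond. C9 keeps its group and becomes a bridgehead next to the ring oxygen in `CC[C@@]12C=C[C@@H](O1)[C@H](Cl)[C@H]2C#N` and `N#C[C@H]1[C@H](Cl)[C@@H]2C=C[C@@]1(Cl)O2`.

From the structures one would expect a weak donor such as the ethyl group to help the pairing of the two partners slightly. The forecaster reasoned that the chlorine would be small and that its lone pairs would feed back into the diene system. The forecaster judged that planting an ethyl group on a carbon that becomes quaternary would cost more than that help would give. It expected the chloro member to have the lower barrier and put a figure on the gap.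

Barriers are counted from the separated molecules; unless something else is named they are given in electronic energy, in the gas phase, at ωB97M-V/def2-TZVP//B3LYP-D3(BJ)/def2-SVP. On the order of the two barriers, the blind forecast that the chloro member would have the lower barrier does not hold: the barrier in electronic energy above the separated molecules at ωB97M-V/def2-TZVP//B3LYP-D3(BJ)/def2-SVP in the gas phase for the ethyl member, 17.3 kcal/mol, is lower than that for the chloro member, 21.0 kcal/mol. The blind forecast of 1.5 kcal/mol for the gap by which the chloro member would lie below the other, both barriers taken in electronic energy above the separated molecules at ωB97M-V/def2-TZVP//B3LYP-D3(BJ)/def2-SVP in the gas phase, came out 5.2 kcal/mol too large. In the calculation, the barrier in electronic energy above the separated molecules at ωB97M-V/def2-TZVP//B3LYP-D3(BJ)/def2-SVP in the gas phase of the chloro member lies 3.7 kcal/mol above that of the ethyl member.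

Each transition state has its reacting atoms in a ring of six atoms, on the exo path. The bond to look at is C9-C7, at the carbon that carries the changed group, and then C4-C8. Here by bond order is meant the Wiberg bond order in the IAO basis, at B3LYP-D3(BJ)/def2-SVP. Bond by bond, at the transition state of the ethyl member, C9-C7 is less advanced than C4-C8, and at the transition state of the chloro member, C9-C7 is less advanced than C4-C8. Across the pair, the two members are about the same in the mean share of their change in bond order that the two forming bonds have made, the share of its change in bond order that C9-C7 has made and the share of its change in bond order that C4-C8 has made, all at the transition state. How evenly the two forming bonds change is a further matter: the synchronicity at the transition state of the ethyl member, 0.59, is smaller than that at the transition state of the chloro member, 0.67. On the path, the transition state is central in both members. At the end of the step, the reaction energy in electronic energy between the separate, relaxed molecules of the two sides at ωB97M-V/def2-TZVP//B3LYP-D3(BJ)/def2-SVP in the gas phase for the ethyl member, -16.0 kcal/mol, and that for the chloro member, -15.4 kcal/mol, are about the same. For comparison, the barrier in electronic energy above the separated molecules at B3LYP-D3(BJ)/def2-SVP in the gas phase for the chloro member, 16.6 kcal/mol, is higher than that for the ethyl member, 12.8 kcal/mol.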